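`C[C-:1](C)/[NH+:2]=[N:6]/O.[CH4:9]`

Two methyl groups sit on the reacting carbon C1 of `C[C-:1](C)/[NH+:2]=[N:6]/O`, which carries the formal negative charge and no hydrogen, and its neighbour N2 bears one hydrogen and the formal positive charge. The two formal charges stand on adjacent atoms, and the molecule as a whole is neutral. The reaction as drawn is `C[C-:1](C)/[NH+:2]=[N:6]/O.[CH4:9]>>C[C:1](C)([NH:2][NH:6]O)[CH3:9]`. The class of this step gathers steps that start from two molecules, drawn from a public data set and recomputed at one level, in each of which, as here, a carbon-carbon bond forms, a hydrogen-nitrogen bond forms, a carbon-hydrogen bond breaks and a nitrogen-nitrogen double bond becomes a single bond. The sorting looks at the changing bonds and at which of them share an atom, at nothing beyond in the molecules; the members hold up to 9 non-hydrogen atoms. N2 is joined by a double bond to N6, and N6 bears a hydroxyl group and no hydrogen, so C1, N2 and N6 form an open chain with N2 in its middle. The second molecule, methane, offers C9 with four hydrogens, one of them named H9, and no other group. Between these two molecules, two bonds form and one breaks. C9-H9 breaks. C1-C9 forms, joining the carbon of methane to one end of the chain, and N6-H9 forms, placing H9 on the other end. The product, `C[C:1](C)([NH:2][NH:6]O)[CH3:9]`, is one molecule with no formal charge: C1 now bears three methyl groups and N2, and N6 bears the former H9 beside its hydroxyl group. The two barriers told here count from the separated molecules; in this class two molecules meet at the saddle point; all at B3LYP-D3(BJ)/def2-SVP, geometries and harmonic frequencies too, as ideal gases at 298.15 K and 1 atm each. A free energy of activation holds more than the electronic barrier: the changes in zero-point energy and thermal enthalpy, and the entropy change times minus the temperature. The electronic barrier of this step, 43.4 kcal/mol, becomes 52.4 kcal/mol in free energy: the correction amounts to +9.0 kcal/mol. Taken alone the entropy term amounts to +10.7 kcal/mol; joining two freely moving molecules into one unit at the saddle point trades translation and rotation for vibration. The class is counted over 36 steps: their median correction is +9.2 kcal/mol, and four in five of them fall between +8.4 kcal/mol and +10.7 kcal/mol; the step told here lies inside that range. To estimate a further step of this class, add 9.2 kcal/mol to its electronic barrier and expect to be within 1.5 kcal/mol, as for at least four in five counted steps. Checked on this step itself: 52.6 kcal/mol from the rule, 52.4 kcal/mol from the calculation, a distance of 0.2 kcal/mol, inside the margin.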